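Start with the reaction as drawn, and keep the labels in view: `O=[N+]([O-])c1ccc([C:11]2=[CH:10][C@H:7]3[C:2](=O)[O:3][C@@H:5]2[C:4](C(F)(F)F)=[CH:8]3)cc1>>O=[C:2]=[O:3].O=[N+]([O-])c1ccc(-[c:11]2[cH:5][c:4](C(F)(F)F)[cH:8][cH:7][cH:10]2)cc1`. Start at C5. It carries O3 and one hydrogen, and its two ring neighbours are both substituted: C4 bears the trifluoromethyl group, C11 bears the para-nitrophenyl group. Now go across to C7. It carries C2, the carbonyl carbon, and one hydrogen, and its ring neighbours C8 and C10 each bear a hydrogen and nothing else. So both substituents stand next to C5, and neither stands next to C7.

The skeleton is a six-membered carbocycle with two double bonds in the ring, spanned by a two-atom ester bridge. C5 and C7 are the bridgeheads, and you can see O3 and C2 linking them. Two bonds break, C7-C2 and C5-O3, and they are what ties the bridge to the ring. O3-C2 rises to a double bond, and the bridge leaves as carbon dioxide. To the right of the arrow the six ring carbons stand in a benzene ring, with one carbon between the two substituted ones.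

As drawn, from left to right, this step is a retro-Diels-Alder loss of carbon dioxide from the bicyclic adduct of a 2-pyrone and an alkyne.

You are going to follow those two bonds along the path, and for that you need two conventions. By bond order is meant the Wiberg bond order in the IAO basis, by charge the IAO charge. What follows is electronic energy at B3LYP-D3(BJ)/def2-SVP in the gas phase wherever nothing else is named, with each barrier counted from the minimum at the reactant end of the path.

In the calculation, keep your eye on C7 and C5, the two atoms that hold the bridge: at 24% of the stretch of the path in which the bonds change the electronic energy at B3LYP-D3(BJ)/def2-SVP in the gas phase is 14.3 kcal/mol above the minimum at the reactant end of the path, with C7-C2 at 1.70 Å (bond order 0.73), C5-O3 at 1.79 Å (0.63).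

Where does the transition state lie? The transition state comes at 36% of the stretch of the path in which the bonds change. And the bond orders at that point? The two breaking bonds have made 41% of their change in bond order at the transition state, on average: by that measure (under 40% early, over 60% late) it is central; where it lies on the way, in per cent of the stretch, is another measure.

How high is the climb? The calculation gives a barrier in electronic energy above the minimum at the reactant end of the path at B3LYP-D3(BJ)/def2-SVP in the gas phase that comes to 16.7 kcal/mol. Right beside it stands a barrier in electronic energy above the minimum at the reactant end of the path at ωB97M-V/def2-TZVP//B3LYP-D3(BJ)/def2-SVP in the gas phase that comes to 20.8 kcal/mol.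

Now look again at C7-C2 and C5-O3, the bonds holding the bridge: at 51% of the stretch of the path in which the bonds change the electronic energy at B3LYP-D3(BJ)/def2-SVP in the gas phase is 13.2 kcal/mol above the minimum at the reactant end of the path, with C7-C2 at 1.92 Å (bond order 0.42), C5-O3 at 2.01 Å (0.27). At 51% of that stretch the path is not yet at its end: the energy there lies 65.0 kcal/mol above the minimum at the product end of the path. The whole step has a reaction energy in electronic energy between the minima at the two ends of the path at B3LYP-D3(BJ)/def2-SVP in the gas phase that comes to -51.8 kcal/mol.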